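Notes to self, starting from the drawing. In `CN(C)C(=O)[C@@:9]1([Se@@:8](C)=[O:1])CCC[CH2:6]1`, C9 is a carbon of the five-membered ring and carries two substituents: the dimethylamide group and the selenium atom Se8. Se8 bears a methyl group and is drawn with a double bond to the oxygen O1. C6 is the ring neighbour of C9, a methylene carbon, and H6 is one of its two hydrogens. Walking along the atoms gives the chain H6, C6, C9, Se8, O1, and every bond that is drawn as changing lies on or closes this chain.

The whole step as drawn: `CN(C)C(=O)[C@@:9]1([Se@@:8](C)=[O:1])CCC[CH2:6]1>>CN(C)C(=O)[C:9]1=[CH:6]CCC1.C[Se:8][OH:1]`

Reading across, H6-C6 breaks, C9-Se8 breaks and H6-O1 forms, which makes two bonds lost and one new bond. Se8-O1 drops to a single bond, C6-C9 rises to a double bond in the ring of `CN(C)C(=O)[C:9]1=[CH:6]CCC1`, and the dimethylamide group stays on C9. Selenium leaves with its methyl group and O1, and H6 ends up on that oxygen in `C[Se]O`.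

The step drawn here, read from left to right, is a selenoxide syn elimination.

The saddle point and the minima on both sides were optimised at B3LYP-D3(BJ)/def2-SVP. The other two levels here, M06-2X/def2-TZVP and PBE0-D3(BJ)/def2-TZVP, are single points on those same structures. So the open questions are plain ones. How high is the barrier at each level? What does the reaction energy come to at each? How far does each single-point barrier lie from the one at the level of the geometry?

The level is B3LYP-D3(BJ)/def2-SVP in the gas phase, the energies are given in electronic energy and a barrier is counted from the reactant at its lowest located minimum, unless something else is named.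

Start with the level of the geometry itself. The calculation gives a barrier that comes to 25.2 kcal/mol in electronic energy above the reactant at its lowest located minimum at B3LYP-D3(BJ)/def2-SVP in the gas phase. For the two sides of the step, the computed figure is a reaction energy of 4.3 kcal/mol in electronic energy between the separate, relaxed molecules of the two sides at B3LYP-D3(BJ)/def2-SVP in the gas phase.

Now the first single point, with the Minnesota functional named above. On these structures it yields a barrier that comes to 30.7 kcal/mol in electronic energy above the reactant at its lowest located minimum at M06-2X/def2-TZVP//B3LYP-D3(BJ)/def2-SVP in the gas phase. The two sides of the step come out with a reaction energy of 1.0 kcal/mol in electronic energy between the separate, relaxed molecules of the two sides at M06-2X/def2-TZVP//B3LYP-D3(BJ)/def2-SVP in the gas phase. Set against B3LYP-D3(BJ)/def2-SVP, M06-2X/def2-TZVP//B3LYP-D3(BJ)/def2-SVP raises the barrier, counted from the reactant at its lowest located minimum, by 5.5 kcal/mol; both barriers are in electronic energy in the gas phase.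

Then the second single point, on the same saddle point and minima. Here the computed climb is a barrier that comes to 27.8 kcal/mol in electronic energy above the reactant at its lowest located minimum at PBE0-D3(BJ)/def2-TZVP//B3LYP-D3(BJ)/def2-SVP in the gas phase. For the two sides of the step, this single point has a reaction energy of 5.9 kcal/mol in electronic energy between the separate, relaxed molecules of the two sides at PBE0-D3(BJ)/def2-TZVP//B3LYP-D3(BJ)/def2-SVP in the gas phase. Set against B3LYP-D3(BJ)/def2-SVP, PBE0-D3(BJ)/def2-TZVP//B3LYP-D3(BJ)/def2-SVP raises the barrier, counted from the reactant at its lowest located minimum, by 2.6 kcal/mol; both barriers are in electronic energy in the gas phase.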